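`CO[CH2:1][C:2]1([N+:6](=[O:7])[O-:5])CCCCCC1`

Let us start with the bonds that have to change. H1-C1 has to break, H1-O5 has to form, and C2-N6 has to break as well. Between them, these three bonds carry H1 from carbon to oxygen and take the nitro group off the ring. Here is the reaction as drawn: `CO[CH2:1][C:2]1([N+:6](=[O:7])[O-:5])CCCCCC1>>CO[CH:1]=[C:2]1CCCCCC1.[N:6](=[O:7])[OH:5]`.

The step drawn here, read from left to right, is a five-centre loss of nitrous acid from a nitroalkane.

Read the left side with me. The ring has seven carbon atoms. C2 belongs to that ring and carries two further groups: the nitro group through N6, and a side chain through C1. C1 bears a methoxy group and two hydrogens, and H1 is one of those two. N6 carries a formal positive charge. Its two oxygens are O5, with a formal negative charge, and O7, drawn with a double bond.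

Now the right side, where you find two molecules. In one, the ring is intact, the methoxy group stays on C1, and C1-C2 rises to a double bond. In the other, N6 is bonded to O5 and O7, and the former H1 sits on O5.

You need two conventions for what comes next. Throughout, the level is B3LYP-D3(BJ)/def2-SVP in the gas phase, the energies are given in electronic energy and a barrier is counted from the minimum at the reactant end of the path, unless something else is named. Bond orders are Wiberg bond orders in the IAO basis.

Now walk the path with me. The path runs in one stage. Keep your eye on H1-O5, H1-C1 and C2-N6. 26% of the way along the stretch of the path in which the bonds change, the electronic energy at B3LYP-D3(BJ)/def2-SVP in the gas phase lies 20.3 kcal/mol above the minimum at the reactant end of the path; H1-O5 measures 2.04 Å (bond order 0.03), H1-C1 measures 1.10 Å (0.90), C2-N6 measures 1.98 Å (0.56).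

Where does the transition state lie? The transition state comes at 83% of the stretch of the path in which the bonds change. How high does it stand? The calculation gives a 42.7 kcal/mol barrier in electronic energy above the minimum at the reactant end of the path at B3LYP-D3(BJ)/def2-SVP in the gas phase. Beside it stands a 46.9 kcal/mol barrier in electronic energy above the minimum at the reactant end of the path at ωB97M-V/def2-TZVP//B3LYP-D3(BJ)/def2-SVP in the gas phase.

Now take the two bonds at H1. Do H1-C1 and H1-O5 change together, or one after the other? Along the path H1-C1 and H1-O5 change together. And how do the three bonds compare at the transition state? At the transition state, H1-C1 and H1-O5 are about equally far along. At the transition state, C2-N6 is further along than H1-O5, and at the transition state, C2-N6 is further along than H1-C1. How far have the three bonds come on average? At the transition state the three forming and breaking bonds stand, on average, at 60% of their change in bond order; under 40% counts as early and over 60% as late, so it is central; the per cent of the stretch measures something else, the place on the way.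

Now look at H1-O5, H1-C1 and C2-N6 once more, on the other side of the transition state. 98% of the way along the stretch of the path in which the bonds change, the electronic energy at B3LYP-D3(BJ)/def2-SVP in the gas phase lies 31.1 kcal/mol above the minimum at the reactant end of the path; H1-O5 measures 1.00 Å (bond order 0.72), H1-C1 measures 1.74 Å (0.10), C2-N6 measures 2.43 Å (0.04). The point at 98% of that stretch is not the path's end: its energy stands 18.3 kcal/mol above the minimum at the product end of the path. The calculation gives a reaction energy that comes to 12.8 kcal/mol in electronic energy between the minima at the two ends of the path at B3LYP-D3(BJ)/def2-SVP in the gas phase.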